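`[CH2:7]=[N+:3]=[N-:9].CO/[CH:8]=[CH:1]/[N+](=O)[O-]>>CO[C@H:8]1[CH2:7][N:3]=[N:9][C@@H:1]1[N+](=O)[O-]`

`[CH2:7]=[N+:3]=[N-:9].CC/[CH:8]=[CH:1]/[N+](=O)[O-]>>CC[C@H:8]1[CH2:7][N:3]=[N:9][C@@H:1]1[N+](=O)[O-]`

The pair shown is made of two reactions of a single class: each time, from left to right as drawn, a 1,3-dipolar cycloaddition of a diazo compound to an alkene.

The single change between the two structures is the group on C8: the methoxy member carries a methoxy group there, bound through its oxygen, and the ethyl member carries an ethyl group, bound through its methylene carbon. On the left-hand side of each reaction stand two molecules. One is the diazo compound: a methylene carbon, C7, is double-bonded to N3, and N3 is double-bonded to N9, with a positive formal charge on N3 and a negative one on N9. The other is an alkene, with C8 double-bonded to C1 and a nitro group on C1. On the right-hand side of each reaction stands one molecule, a five-membered ring of C8, C7, N3, N9 and C1. The right-hand side has two bonds that the left-hand side lacks: C7-C8 is a new bond, and N9-C1 is a new bond. C7-N3 drops to a single bond, and C8-C1 drops to a single bond. N3 and N9 carry no formal charge in the ring. The changed group stands directly on C8 on each side, on an alkene carbon on the left and on a ring carbon on the right, and C8 is an atom whose bonds change.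

Which member has the lower, that is the more negative, reaction energy is said only for differences above 1.0 kcal/mol; both reaction energies are defined alike: the difference between the separate, relaxed molecules of the two sides, with the left-hand side subtracted; neither kind of energy has structures of its own: structures and harmonic frequencies are those of B3LYP-D3(BJ)/def2-SVP; neither the level nor the medium changes: each number is a reaction energy at B3LYP-D3(BJ)/def2-SVP in the gas phase; each free energy is that of ideal gases at 1 atm and 298.15 K; a product that is one molecule has less free motion than the two reactants had, and only the free energy counts that loss of entropy.

The methoxy member's reaction energy in electronic energy amounts to -24.0 kcal/mol, the ethyl member's to -29.9 kcal/mol; the two differ by 5.9 kcal/mol, with the ethyl member the lower.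

The reaction energies in free energy are -7.5 kcal/mol (the methoxy member) and -12.4 kcal/mol (the ethyl member): a difference of 4.9 kcal/mol, and the ethyl member lies lower.

The difference, the ethyl member's reaction energy less the methoxy member's, is itself a reaction energy: that of a formal exchange, the ethyl member's reaction run forwards and the methoxy member's run backwards.

On going from electronic energy to free energy the reaction energy of the methoxy member shifts by +16.5 kcal/mol, the one of the ethyl member by +17.5 kcal/mol; the difference was -5.9 kcal/mol and becomes -4.9 kcal/mol: a change of 1.0 kcal/mol.

For this class the count runs over 134 pairs, which draw on 154 reactions: one reaction energy shifts by 17.9 kcal/mol and a pair's difference by 0.4 kcal/mol (median sizes); in eight pairs out of ten the difference changes by 0.8 kcal/mol at most; a lower member is named in electronic energy in 94 pairs; in free energy that member stays lower in 83, gives way in none, and the call is too close in 11; the pairs counted for the class include this pair.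

If a pair is a new one of this class, the difference in free energy can be put equal to the one in electronic energy, a rule that is off by 0.8 kcal/mol or less eight times out of ten; the ranking is kept in 83 of 94 ranked pairs; single reaction energies are shifted at least twice as much, 17.9 kcal/mol against 0.4 kcal/mol in the median; the accuracy of the harmonic treatment is not what these counts test.

This pair: a change of 1.0 kcal/mol in the difference, outside the 0.8 kcal/mol that covers eight pairs in ten; in electronic energy as in free energy, the lower reaction energy belongs to the ethyl member.

How often such an estimate holds was counted on some computed cases of the class; for further cases it may hold less often.

With the geometries unchanged, a better level, ωB97M-V/def2-TZVP, gives electronic reaction energies of -31.5 kcal/mol for the methoxy member and -35.9 kcal/mol for the ethyl member.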